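As drawn, the reactant `O=C[C@H]1C[C@H:4]1[C:3]#[N:2]` is a cyclopropane with two substituents on neighbouring ring carbons. C4 is a ring carbon that carries the cyano group through its carbon end C3, and C3 is triply bonded to N2. The adjacent ring carbon bears a formyl group, and the third ring member is a methylene unit. In the product `O=C[C@H]1C[C@H:4]1[N+:2]#[C-:3]` the same two-atom unit is attached the other way round: C4 is now joined to N2, nitrogen is drawn with a positive formal charge and the terminal C3 with a negative one. Two bonds are involved. C4-N2 forms and C4-C3 breaks, and the three reacting atoms make up a three-membered ring at the transition state.

What would one expect from these structures alone? The forecaster pictured a single swing of the cyano unit across C4 and expected no intermediate on the way. The forecaster reasoned that the bond to C3 would have to stretch to let the unit turn, so that the contact to N2 should close only afterwards. The forecaster held that the isocyano product should lie above the nitrile, and it reasoned that the transition state would therefore be late. On the height of the barrier, the forecaster thought that the cyclopropane carbon could carry some positive charge during the shift, and it thought that the neighbouring formyl group would take part of this help away. It expected a barrier typical of such shifts, trimmed somewhat by that assistance.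

Two conventions are needed to follow the path. On energies, energies are given in electronic energy at B3LYP-D3(BJ)/def2-SVP in the gas phase, unless something else is named, and a barrier is counted from the minimum at the reactant end of the path. On bonding, by bond order is meant the Wiberg bond order in the IAO basis.

The top of the path comes into view at once, and there the calculation gives a barrier of 65.7 kcal/mol in electronic energy above the minimum at the reactant end of the path at B3LYP-D3(BJ)/def2-SVP in the gas phase. On the same geometries, a second treatment gives a barrier of 61.4 kcal/mol in electronic energy above the minimum at the reactant end of the path at ωB97M-V/def2-TZVP//B3LYP-D3(BJ)/def2-SVP in the gas phase. On the height, the blind forecast of 56.0 kcal/mol for the barrier in electronic energy above the minimum at the reactant end of the path at B3LYP-D3(BJ)/def2-SVP in the gas phase came out 9.7 kcal/mol too low.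

Where on the path does this summit stand? According to the calculation, the transition state lies at 38% of the stretch of the path in which the bonds change. On its position, the blind forecast that the transition state would be late does not hold: judged by how far the bond changes have come, the transition state is central.

Beyond the summit, the thing to look at is the triangle of C4, C3 and N2, with both contacts to C4 still in play. The calculation finds that 51% into the stretch of the path in which the bonds change, the electronic energy at B3LYP-D3(BJ)/def2-SVP in the gas phase stands at 63.5 kcal/mol above the minimum at the reactant end of the path; C4-N2 is 1.69 Å long (bond order 0.61), C4-C3 is 1.79 Å long (0.46).

The question of sequence can be put to the two bonds one at a time. The calculation finds that C4-N2 is half changed at 44% of the stretch of the path in which the bonds change, and that C4-C3 is half changed at 44% of that stretch. On the sequence, the blind forecast that C4-C3 would change before C4-N2 along the path stays open: the calculation does not settle it.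

What remains to be inspected is the product end of the stretch, where the unit stands attached through nitrogen and C3 is the free terminus. Here the calculation finds that 98% into the stretch of the path in which the bonds change, the electronic energy at B3LYP-D3(BJ)/def2-SVP in the gas phase stands at 40.9 kcal/mol above the minimum at the reactant end of the path; C4-N2 is 1.46 Å long (bond order 0.93), C4-C3 is 2.27 Å long (0.06).

As to the overall form of the path, the blind forecast that the path would run in one stage holds: along the path the bonds change in one stage.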